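`c1csc([C:4]#[N+:1][O-:7])c1.C[C:6]#[C:3]C(F)(F)F`

Two bonds have to be made, C4-C6 and O7-C3, and the whole change is drawn in `c1csc([C:4]#[N+:1][O-:7])c1.C[C:6]#[C:3]C(F)(F)F>>C[c:6]1[c:4](-c2cccs2)[n:1][o:7][c:3]1C(F)(F)F`. No atom leaves: everything in the two starting molecules turns up in the product, and no bond is cut outright. On the left stands the nitrile oxide `c1csc([C:4]#[N+:1][O-:7])c1`. Its chain runs from C4 through N1 to O7, with a formal plus charge on N1 and a formal minus charge on O7, and C4 carries a thiophene ring. Its partner is the alkyne `C[C:6]#[C:3]C(F)(F)F`. There C6 carries a methyl group, C3 carries a trifluoromethyl group, and the two carbons share a triple bond. The drawing fixes which end goes where: C4 meets C6, the carbon with the methyl group, and O7 meets C3, the carbon with the trifluoromethyl group. On the right stands `C[c:6]1[c:4](-c2cccs2)[n:1][o:7][c:3]1C(F)(F)F`, which has a five-membered ring with one nitrogen and one oxygen in it. Going round that ring, the atoms are C6, C4, N1, O7 and C3. On the left, C4 has N1 and the thiophene ring as its neighbours; on the right it has C6 as well. O7 has N1 as its one neighbour on the left, and on the right it has C3 as well. C4-N1 and C6-C3, each drawn as a triple bond on the left, are ring bonds on the right, and N1 and O7 stay joined.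

The step drawn here, read from left to right, is a 1,3-dipolar cycloaddition of a nitrile oxide to an alkyne.

Energies and bond orders come in from here, and each needs its convention. Unless the sentence names something else, read every energy as electronic energy at B3LYP-D3(BJ)/def2-SVP in the gas phase and every barrier as measured from the complex of the two partners. By bond order is meant the Wiberg bond order in the IAO basis, by charge the IAO charge.

Take the two pairs of atoms that have to join, C4 with C6 and O7 with C3. 4% into the stretch of the path in which the bonds change, the electronic energy at B3LYP-D3(BJ)/def2-SVP in the gas phase stands at 11.8 kcal/mol above the complex of the two partners; C4-C6 is 2.55 Å long (bond order 0.07), O7-C3 is 2.42 Å long (0.08).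

Where, on the way to C4-C6 and O7-C3, does the transition state lie? The transition state is reached at 27% of the stretch of the path in which the bonds change.

How high is the saddle that C4, C6, O7 and C3 have to pass? The calculation gives a 15.9 kcal/mol barrier at B3LYP-D3(BJ)/def2-SVP in the gas phase, in electronic energy, above the complex of the two partners. Beside it stands a 17.3 kcal/mol barrier at ωB97M-V/def2-TZVP//B3LYP-D3(BJ)/def2-SVP in the gas phase, in electronic energy, above the complex of the two partners.

How far have C4-C6 and O7-C3 come at that saddle? The two forming bonds have made 19% of their change in bond order at the transition state, on average: by that measure (under 40% early, over 60% late) it is early; where it lies on the way, in per cent of the stretch, is another measure. The path has a single stage.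

Now the same two pairs again, C4 with C6 and O7 with C3. 98% into the stretch of the path in which the bonds change, the electronic energy at B3LYP-D3(BJ)/def2-SVP in the gas phase stands at 51.6 kcal/mol below the complex of the two partners; C4-C6 is 1.50 Å long (bond order 1.14), O7-C3 is 1.46 Å long (1.03). From the point at 98% of that stretch the energy has 20.9 kcal/mol yet to fall to the minimum at the product end of the path. For the step as a whole the calculation finds a -72.5 kcal/mol reaction energy at B3LYP-D3(BJ)/def2-SVP in the gas phase, in electronic energy, between the minima at the two ends of the path.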